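`[O:6]=[C:1](/[CH:8]=[CH:2]/C)[N:5]([CH2:3]c1c(Cl)cccc1)[C@H:7](C(=O)[NH:4]C(C)(C)C)c1c(Br)cccc1`

Every bond survives this step, the alkene C8-C2 keeps its arrangement, and the stereocentre at C7 keeps its own, in the molecule `[O:6]=[C:1](/[CH:8]=[CH:2]/C)[N:5]([CH2:3]c1c(Cl)cccc1)[C@H:7](C(=O)[NH:4]C(C)(C)C)c1c(Br)cccc1`.

No bond forms or breaks: this is a rotation around the carbon-nitrogen bond in a tertiary amide.

The turning axis is C1-N5, and each end of it carries a pair of groups. On the carbon end, C1 holds the carbonyl oxygen O6 and the alkene carbon C8, which leads through C2 to a methyl group. On the nitrogen end, N5 holds C3 and C7. C3 is the methylene of a benzyl group, with chlorine on the ring carbon beside the point of attachment. C7 is a methine carrying a phenyl ring, with bromine placed in the same way, and a second amide carbonyl. The nitrogen of that second amide bears a tert-butyl group and the hydrogen H4.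

The source of the coordinates and energies is OrbMol v2, which is a neural network potential.

The drawing leaves several questions open. Which group on N5 faces O6 at each end of the turn? Does N5 stay spread out or fold as the axis turns? How far does C1-N5 stretch on the way over? Can H4 reach O6? Does the alkene arm stay still? What does the climb cost?

Start with the groups on N5, read against O6. C3 and C7 trade places: C3 is on the side of O6 at the outset, C7 at the finish. At the top both groups on N5 lean toward O6, one on each face of the carbonyl plane. The torsion angle O6-C1-N5-C3 reads 80° at the top, against about -5° at the outset and about 155° at the finish. The torsion O6-C1-N5-C7 moves from about 170° at the outset to -84° at the top and to about -10° at the finish.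

Next come the axis and the atoms at its ends. At the outset C1-N5 is 1.38 Å, at the top 1.43 Å, at the finish 1.36 Å. The angle sum at N5 moves from 360° through about 360° at the top to 359°. At the top C1-O6 is 1.21 Å; it is 1.22 Å at the outset and 1.23 Å at the finish. C1-C8 is 1.49 Å at the outset, 1.48 Å at the top and 1.49 Å at the finish.

H4 rides on the arm attached at C7. At the top H4···O6 stands at 2.0 Å; it is 3.4 Å at the outset and 1.9 Å at the finish.

The alkene arm remains to be read. The group joined through C8-C1 turns as well; the twist about C8-C1 (zero when flat) reads about 10° at the top, against about 25° at the outset and about 25° at the finish.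

The potential stands in for ωB97M-V in def2-TZVPD.

The energies come last. Barriers start from the first minimum, as gas-phase electronic energy.

The turn takes a climb of 13.9 kcal/mol to the saddle point.

The path started from a single starting conformer.

The end minus the start is 0.9 kcal/mol, too little to call one the lower.

Just one of the two ways over the top was computed.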